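`C[SiH2:8][CH2:3]/[CH:4]=[CH:9]/c1ccc(F)cc1>>C[SiH2:8][C@H:9](c1ccc(F)cc1)[CH:4]=[CH2:3]`

`C[Si](C)(C)/[CH:9]=[CH:4]/[CH2:3][SiH2:8]C>>C[Si](C)(C)[C@H:9]([SiH2:8]C)[CH:4]=[CH2:3]`

One class holds both reactions shown: taken from left to right as drawn, either one is a 1,3-silyl shift of an allylsilane.

One group separates the two structures: C9 bears a 4-fluorophenyl group in the 4-fluorophenyl member and a trimethylsilyl group in the trimethylsilyl member. On the left-hand side of each reaction stands an open-chain allylsilane: Si8, which also carries a methyl group, is bonded to the methylene carbon C3, C3 is bonded to C4, and C4 is joined by a double bond to C9. On the right-hand side stands an isomer of that molecule, with Si8 on C9 and a terminal methylene carbon C3 at the end of a vinyl group on C9. Both reactions make the same bond changes. The new bond is Si8-C9, and Si8-C3 is lost. C3-C4 rises to a double bond, and C4-C9 drops to a single bond. The changed group therefore sits directly on an atom whose bonds change, on both sides of both reactions. On the left-hand side that atom, C9, is the alkene carbon at the end of the chain; on the right-hand side C9 is a saturated carbon that also carries Si8.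

Structures are not part of the comparison: reactants and products are those optimised at B3LYP-D3(BJ)/def2-SVP for both levels; reaction energies are ranked with their signs, the more negative being the lower, and not ranked at 1.0 kcal/mol or less apart; gas phase and electronic energy are common to the four reaction energies; one definition serves both members: right-hand side less left-hand side, taken between the reactant and the product, each at its lowest located minimum.

At B3LYP-D3(BJ)/def2-SVP the 4-fluorophenyl member shows a reaction energy of 6.2 kcal/mol, the trimethylsilyl member one of -0.5 kcal/mol; the trimethylsilyl member's reaction energy is the lower of the two, by 6.7 kcal/mol.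

At B3LYP-D3(BJ)/def2-TZVP the reaction energy of the 4-fluorophenyl member is 5.5 kcal/mol and that of the trimethylsilyl member -0.5 kcal/mol: the trimethylsilyl member is lower in reaction energy by 6.0 kcal/mol.

On paper, the trimethylsilyl member's reaction forwards and the 4-fluorophenyl member's backwards add up to an exchange, whose energy is the trimethylsilyl member's reaction energy less the 4-fluorophenyl member's.

Between B3LYP-D3(BJ)/def2-SVP and B3LYP-D3(BJ)/def2-TZVP the shifts in reaction energy are -0.7 kcal/mol for the 4-fluorophenyl member, 0.0 kcal/mol for the trimethylsilyl member; with its sign, the difference is -6.7 kcal/mol before and -6.0 kcal/mol after the change, 0.7 kcal/mol apart.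

From 186 reactions of this class 245 pairs were formed and counted: the median sizes are 0.5 kcal/mol for the shift of a reaction energy and 0.4 kcal/mol for the change of a difference; in eight pairs out of ten the change stays at 0.8 kcal/mol or less; a lower member can be named at B3LYP-D3(BJ)/def2-SVP in 137 pairs: at B3LYP-D3(BJ)/def2-TZVP the same member is lower in 110, the other in none, and the call is too close in 27; that count includes this pair.

Looking ahead to the next pair of this class, the difference at B3LYP-D3(BJ)/def2-SVP is kept as the estimate at B3LYP-D3(BJ)/def2-TZVP, with 0.8 kcal/mol either way covering eight cases out of ten; the ranking is kept in 110 of 137 ranked pairs; for a single reaction energy the median shift is 0.5 kcal/mol, above the difference's 0.4 kcal/mol yet under two times that; the accuracy of either level is not what these counts test.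

In this pair the difference changes by 0.7 kcal/mol, within the rule's 0.8 kcal/mol; the trimethylsilyl member stays the lower member, at B3LYP-D3(BJ)/def2-SVP and at B3LYP-D3(BJ)/def2-TZVP.

How often such an estimate holds was counted on some computed cases of the class; for further cases it may hold less often.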